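`CC(C)/[CH:7]=[S+:4]/[O-:5].C/[CH:3]=[CH:2]\C(F)(F)F>>CC(C)[C@@H:7]1[S:4][O:5][C@@H:3](C)[C@H:2]1C(F)(F)F`

`CC(C)/[CH:7]=[S+:4]/[O-:5].C/[CH:3]=[CH:2]\c1ccco1>>CC(C)[C@H:7]1[S:4][O:5][C@H:3](C)[C@@H:2]1c1ccco1`

As drawn, from left to right, either reaction is a 1,3-dipolar cycloaddition of a sulfine (a thiocarbonyl oxide) to an alkene.

The trifluoromethyl member and the 2-furyl member share one sulfine, `CC(C)/[CH:7]=[S+:4]/[O-:5]`. In it, S4 carries a formal positive charge and is double-bonded to C7 and single-bonded to O5, which carries a formal negative charge. C7 also bears a hydrogen and an isopropyl group. The partner in each member is an alkene with a double bond between C2 and C3, and C3 bears a hydrogen and a methyl group in both. In both members, two bonds form: C7-C2 and O5-C3. No bond breaks as drawn. C7-S4 drops to a single bond, and C2-C3 drops to a single bond. The formal charges on S4 and O5 are gone in the products. One group differs, and it stands on C2, beside a hydrogen: a trifluoromethyl group in the trifluoromethyl member, and in the 2-furyl member a five-membered ring with one oxygen, attached through the carbon next to that oxygen. C2 is itself a reacting atom, the carbon end of the new bond C7-C2. Each product is a neutral, saturated five-membered ring running C7, S4, O5, C3, C2, with the isopropyl group on C7, the methyl group on C3 and the varied group on C2.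

No lower barrier is named where the two lie within 1.0 kcal/mol; the barriers are told in electronic energy, all of them at B3LYP-D3(BJ)/def2-SVP; each structure is the one optimised in the gas phase, and the solvent model is laid on it by a single point; a barrier means, for both members, the height above the separated molecules.

The trifluoromethyl member comes to a barrier of 4.8 kcal/mol in the gas phase, the 2-furyl member to one of 7.8 kcal/mol, a gap of 3.0 kcal/mol with the trifluoromethyl member as the lower.

In a conductor-like polarizable continuum model of acetonitrile, the trifluoromethyl member has a barrier of 8.2 kcal/mol and the 2-furyl member one of 10.8 kcal/mol; between the two lies a gap of 2.6 kcal/mol, the trifluoromethyl member being the lower.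

The barriers move by +3.4 kcal/mol for the trifluoromethyl member and by +3.0 kcal/mol for the 2-furyl member between the gas phase and the conductor-like model of acetonitrile; the 2-furyl member's barrier less the trifluoromethyl member's makes a gap of +3.0 kcal/mol before the change and of +2.6 kcal/mol after, a move of 0.4 kcal/mol.

Across 436 counted pairs of 356 reactions in this class, 2.2 kcal/mol is the median size of a barrier's move and 0.7 kcal/mol that of a gap's; eight of ten gaps move by 1.1 kcal/mol or less; of the 297 pairs whose gap is called in the gas phase, the order is kept in the conductor-like model of acetonitrile by 252, turned round by none and too close to call for 45; the count holds this pair too.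

When a further pair of the class is taken up, the gap in the gas phase carries over to the conductor-like model of acetonitrile as it is, within 1.1 kcal/mol in eight cases of ten; a single barrier is another matter: its median move, 2.2 kcal/mol, is at least twice the gap's, 0.7 kcal/mol; what is counted is how the change of medium carries through a pair, not the error of the continuum model.

This pair's own move of the gap, 0.4 kcal/mol, lies within the 1.1 kcal/mol of eight in ten; and the order stands: the lower barrier is the trifluoromethyl member's in the gas phase and in the conductor-like model of acetonitrile.

How often such an estimate holds was counted on some computed cases of the class; for further cases it may hold less often.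

Oxidised sulfur needs a larger basis than def2-SVP. The gas-phase barriers are better taken from ωB97M-V/def2-TZVP, which on the same geometries gives 17.4 kcal/mol for the trifluoromethyl member and 18.5 kcal/mol for the 2-furyl member. In acetonitrile, by the same solvent shifts as above, they become 20.8 kcal/mol for the trifluoromethyl member and 21.5 kcal/mol for the 2-furyl member, so there the two barriers are too close to rank.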